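What bonds change when this sulfine meets this alkyne, and what can the barrier of this step tell me about a further step of the same class?

Begin with what sits at the reacting atoms of `Clc1ccc(/[CH:2]=[S+:6]/[O-:9])cc1.COC[C:3]#[CH:4]>>COC[C:3]1=[CH:4][C@@H:2](c2ccc(Cl)cc2)[S:6][O:9]1`. In the sulfine, C2 carries one hydrogen and a benzene ring that has chlorine at its para position. C2 is double-bonded to S6, which bears a formal positive charge, and O9 on S6 bears a formal negative charge. In the alkyne, C3 carries a methoxymethyl group, and C4, the terminal carbon, carries one hydrogen.

The step drawn here, read from left to right, is a 1,3-dipolar cycloaddition of a sulfine (a thiocarbonyl oxide) to an alkyne. This sulfine has two forms, and this step starts from the one with the larger group on carbon across from the oxygen; its barrier and reaction energy count from that form alone.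

Now follow the labels. Two bonds form: C2-C4 joins the carbon of the sulfine to the terminal carbon of the alkyne, and O9-C3 joins the oxygen of the sulfine to the alkyne carbon that bears the methoxymethyl group. C2-S6 drops to a single bond, and the triple bond C3-C4 becomes a double bond. The drawn product has no formal charges on S6 or O9. Its ring has five members: O9, C3, C4, C2 and S6. C2 now has four different partners, namely hydrogen, the chlorinated benzene ring, S6 and C4, and the product is drawn with one configuration at that carbon.

The geometries are those optimised in the gas phase, and a solvent model enters by single-point energies on them; the level is B3LYP-D3(BJ)/def2-SVP throughout, and the kind of energy is electronic; barriers are heights above the separated molecules. For this step the calculation gives a barrier of 7.6 kcal/mol in the gas phase and of 10.9 kcal/mol in a conductor-like polarizable continuum model of acetonitrile: a change of +3.3 kcal/mol. Across the 695 steps counted in this class, the barrier shifts by a median of +3.1 kcal/mol, in eight of ten steps by +1.5 kcal/mol to +4.2 kcal/mol; this step is one of the counted; it lies within that span. With a further step of the class in view, the class's rule gives that step's barrier in the conductor-like model of acetonitrile as the one in the gas phase plus 3.1 kcal/mol, the margin being 1.6 kcal/mol, the span's greatest distance from the median; no error of a continuum model is in that margin, only the spread of the shift; the margin of this class is larger than half of its median shift (1.6 kcal/mol against 3.1 kcal/mol): in eight of ten counted steps the barrier shifts the same way, by +1.5 kcal/mol at one end and +4.2 kcal/mol at the other. With this step's own numbers the rule reads 7.6 kcal/mol plus 3.1 kcal/mol, or 10.7 kcal/mol; the calculation in the conductor-like model of acetonitrile gives 10.9 kcal/mol; the gap, 0.2 kcal/mol, lies inside the margin; the barrier in the gas phase, left as it is, lies 3.3 kcal/mol from the value computed in the conductor-like model of acetonitrile. Oxidised sulfur needs a larger basis than def2-SVP. This step's gas-phase barrier is better taken from ωB97M-V/def2-TZVP, which on the same geometries gives 16.6 kcal/mol.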